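`Br[C:4]([CH:6]=[CH2:3])=[CH2:5].C/[N:2]=[CH:8]/c1cccc(C#N)c1`

At the saddle point of this step, six reacting atoms form the ring in which the bonds change, namely N2, C3, C6, C4, C5 and C8, in the reaction `Br[C:4]([CH:6]=[CH2:3])=[CH2:5].C/[N:2]=[CH:8]/c1cccc(C#N)c1>>C[N:2]1[CH2:3][CH:6]=[C:4](Br)[CH2:5][C@@H:8]1c1cccc(C#N)c1`. The step drawn here, read from left to right, is a hetero-Diels-Alder reaction of a diene with a heterodienophile.

The diene `[CH2:3]=[CH:6][C:4](=[CH2:5])Br` carries bromine on C4, and its two ends are C3 and C5. The heterodienophile `C/[N:2]=[CH:8]/c1cccc(C#N)c1` has a methyl group on N2, and C8 bears an aromatic ring with a cyano group. Two bonds form: C5-C8 and C3-N2. C8-N2 drops to a single bond, as do C6-C3 and C5-C4, while C4-C6 rises to a double bond. The product `C[N:2]1[CH2:3][CH:6]=[C:4](Br)[CH2:5][C@@H:8]1c1cccc(C#N)c1` contains a six-membered ring, with bromine still on C4. The transition state is endo.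

The saddle point and the minima on both sides were optimised at B3LYP-D3(BJ)/def2-SVP, and every other level named in this discussion is a single point on those geometries. How high is the barrier at the geometry's own level? How far does that number differ at the other levels? What reaction energy does each level assign to the step?

The level is B3LYP-D3(BJ)/def2-SVP in the gas phase, the energies are given in electronic energy and a barrier is counted from the separated molecules, unless something else is named. The reference figure is a 14.9 kcal/mol barrier above the separated molecules, in electronic energy at B3LYP-D3(BJ)/def2-SVP in the gas phase. Next in the series stands a 19.1 kcal/mol barrier above the separated molecules, in electronic energy at B3LYP-D3(BJ)/def2-TZVP//B3LYP-D3(BJ)/def2-SVP in the gas phase. The calculation then yields a 16.1 kcal/mol barrier above the separated molecules, in electronic energy at PBE0-D3(BJ)/def2-TZVP//B3LYP-D3(BJ)/def2-SVP in the gas phase. After that comes a 21.4 kcal/mol barrier above the separated molecules, in electronic energy at M06-2X/def2-TZVP//B3LYP-D3(BJ)/def2-SVP in the gas phase. The next entry is a 22.1 kcal/mol barrier above the separated molecules, in electronic energy at ωB97M-V/def2-TZVP//B3LYP-D3(BJ)/def2-SVP in the gas phase. The series closes with an 18.7 kcal/mol barrier above the separated molecules, in electronic energy at ωB97X-D/def2-SVP//B3LYP-D3(BJ)/def2-SVP in the gas phase.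

Now the reaction energies, in the same sequence. The step begins with a reaction energy of -32.2 kcal/mol between the separate, relaxed molecules of the two sides, in electronic energy at B3LYP-D3(BJ)/def2-SVP in the gas phase. Next stands a reaction energy of -25.2 kcal/mol between the separate, relaxed molecules of the two sides, in electronic energy at B3LYP-D3(BJ)/def2-TZVP//B3LYP-D3(BJ)/def2-SVP in the gas phase. The third entry is a reaction energy of -36.5 kcal/mol between the separate, relaxed molecules of the two sides, in electronic energy at PBE0-D3(BJ)/def2-TZVP//B3LYP-D3(BJ)/def2-SVP in the gas phase. The fourth is a reaction energy of -32.3 kcal/mol between the separate, relaxed molecules of the two sides, in electronic energy at M06-2X/def2-TZVP//B3LYP-D3(BJ)/def2-SVP in the gas phase. The fifth is a reaction energy of -33.8 kcal/mol between the separate, relaxed molecules of the two sides, in electronic energy at ωB97M-V/def2-TZVP//B3LYP-D3(BJ)/def2-SVP in the gas phase. The last is a reaction energy of -40.2 kcal/mol between the separate, relaxed molecules of the two sides, in electronic energy at ωB97X-D/def2-SVP//B3LYP-D3(BJ)/def2-SVP in the gas phase.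

What remains is the shift of each barrier against the geometry's own level, taken in that sequence. For the first comparison, going from B3LYP-D3(BJ)/def2-SVP to B3LYP-D3(BJ)/def2-TZVP//B3LYP-D3(BJ)/def2-SVP, in electronic energy in the gas phase, raises the barrier, counted from the separated molecules, by 4.2 kcal/mol. For the second, going from B3LYP-D3(BJ)/def2-SVP to PBE0-D3(BJ)/def2-TZVP//B3LYP-D3(BJ)/def2-SVP, in electronic energy in the gas phase, raises the barrier, counted from the separated molecules, by 1.2 kcal/mol. For the third, going from B3LYP-D3(BJ)/def2-SVP to M06-2X/def2-TZVP//B3LYP-D3(BJ)/def2-SVP, in electronic energy in the gas phase, raises the barrier, counted from the separated molecules, by 6.5 kcal/mol. For the fourth, going from B3LYP-D3(BJ)/def2-SVP to ωB97M-V/def2-TZVP//B3LYP-D3(BJ)/def2-SVP, in electronic energy in the gas phase, raises the barrier, counted from the separated molecules, by 7.2 kcal/mol. For the fifth, going from B3LYP-D3(BJ)/def2-SVP to ωB97X-D/def2-SVP//B3LYP-D3(BJ)/def2-SVP, in electronic energy in the gas phase, raises the barrier, counted from the separated molecules, by 3.8 kcal/mol.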